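Six atoms make up the ring in which the bonds change, and the ethyl member draws them like this: `CC[c:8]1o[cH:5][cH:9][cH:7]1.FC[CH:4]=[O:2]>>CC[C@@:8]12O[C@@H:5]([CH:9]=[CH:7]1)[C@@H:4](CF)[O:2]2`. C5, C9, C7 and C8 come from `CC[c:8]1[cH:7][cH:9][cH:5]o1`, while O2 and C4 come from `[O:2]=[CH:4]CF`. C5-C4 forms and C8-O2 forms. C4-O2 drops to a single bond. C5-C9 drops to a single bond, C7-C8 drops to a single bond, and C9-C7 rises to a double bond. In the drawn product, C5 and C8 are joined by three bridges: the ring oxygen, the pair C9 and C7, and the pair C4 and O2. The shape at the transition state is endo in both members.

The second member keeps all of this and changes one group. `c1ccc(-[c:8]2[cH:7][cH:9][cH:5]o2)cc1` carries phenyl on C8 where `CC[c:8]1[cH:7][cH:9][cH:5]o1` carries ethyl, and the aldehyde stays as it is. C8 is one of the atoms on which a new bond forms. The varied group therefore sits directly on a reacting atom. What does the swap do to the barrier? And how far has each new bond come in each member?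

The barrier comes up for answer here. What follows is electronic energy at ωB97M-V/def2-TZVP on geometries from B3LYP-D3(BJ)/def2-SVP in the gas phase, with each barrier counted from the separated molecules, wherever nothing else is named. In the calculation, going from the ethyl member to the phenyl member raises the barrier in electronic energy above the separated molecules at ωB97M-V/def2-TZVP//B3LYP-D3(BJ)/def2-SVP in the gas phase by 1.9 kcal/mol, from 17.7 kcal/mol to 19.6 kcal/mol.

Where on the path do the two saddle points stand? Charges are IAO charges and bond orders are Wiberg bond orders in the IAO basis, at B3LYP-D3(BJ)/def2-SVP. Along the reaction path, the transition state is central in both members.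

The varied group stands on C8. The bond to take up now is C8-O2. How far has it come, and what charges do the four atoms of the two new bonds carry? For these atoms and this bond, the two members are about the same in the share of its change in bond order that C8-O2 has made, the charge on C5, the charge on C8, the charge on C4 and the charge on O2, all at the transition state.

The other new bond is C5-C4, and its two atoms carry hydrogen where C8 carries the varied group. How far has this one come? For this bond, the share of its change in bond order that C5-C4 has made at the transition state of the ethyl member, 64%, is smaller than that at the transition state of the phenyl member, 71%.

Which of the two new bonds has come further within each member? C5-C4 is further along than C8-O2 at the transition state of the ethyl member, and at the transition state of the phenyl member, C8-O2 is less advanced than C5-C4.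

Where does the step end? The products are `CC[C@]12C=C[C@H](O1)[C@@H](CF)O2` for ethyl and `FC[C@H]1O[C@@]2(c3ccccc3)C=C[C@@H]1O2` for phenyl. For the whole step, the reaction energy in electronic energy between the separate, relaxed molecules of the two sides at ωB97M-V/def2-TZVP//B3LYP-D3(BJ)/def2-SVP in the gas phase for the ethyl member, -3.3 kcal/mol, is lower than that for the phenyl member, 0.7 kcal/mol.

One question remains open: what do the two barriers look like at the level on which the geometries were optimised? There, the barrier in electronic energy above the separated molecules at B3LYP-D3(BJ)/def2-SVP in the gas phase for the ethyl member, 15.7 kcal/mol, is lower than that for the phenyl member, 18.5 kcal/mol.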